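Question: how high is the barrier for the addition of `C[C:9](C)=[N+:3]=[N-:2]` to `[CH2:7]=[C:8](C)CO`, and from which starting point and at which level is it counted?

Read the structures as drawn. C9 of the diazo compound bears two methyl groups and is joined through N3 to the terminal N2. In the alkene, C8 bears a methyl group and a hydroxymethyl group, while C7 is a plain methylene end. The bonds C9-C7 and N2-C8 form, so a five-membered ring closes to give `CC1(C)C[C@](C)(CO)N=N1`.

The forecaster reasoned that the alkene has no group that would bring its empty orbital within easy reach of the dipole. It reasoned that the orbital match would therefore be only moderate, so the barrier should lie above that of the simplest parent systems. The forecaster thought that joining the disubstituted C9 to the unsubstituted C7 should keep the barrier from being worse. For the reaction energy, the forecaster argued that exchanging two pi bonds for two sigma bonds should release energy. It expected the ring and the two new quaternary centres to take some of that release back.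

Now the convention: energies are given in electronic energy at ωB97M-V/def2-TZVP//B3LYP-D3(BJ)/def2-SVP in the gas phase, unless something else is named, and a barrier is counted from the separated molecules. For the saddle point the calculation finds an 11.4 kcal/mol barrier in electronic energy above the separated molecules at ωB97M-V/def2-TZVP//B3LYP-D3(BJ)/def2-SVP in the gas phase. On this height, the blind forecast of 22.0 kcal/mol for the barrier in electronic energy above the separated molecules at ωB97M-V/def2-TZVP//B3LYP-D3(BJ)/def2-SVP in the gas phase came out 10.6 kcal/mol too high. The product side lies at a reaction energy of -45.9 kcal/mol in electronic energy between the separate, relaxed molecules of the two sides at ωB97M-V/def2-TZVP//B3LYP-D3(BJ)/def2-SVP in the gas phase. The blind forecast of -32.0 kcal/mol for the reaction energy in electronic energy between the separate, relaxed molecules of the two sides at ωB97M-V/def2-TZVP//B3LYP-D3(BJ)/def2-SVP in the gas phase came out 13.9 kcal/mol too high.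

The starting point of the count comes next. The two partners form a complex on the way to the saddle point, and from there the same saddle point stands as a 17.6 kcal/mol barrier in electronic energy above the complex of the two partners at ωB97M-V/def2-TZVP//B3LYP-D3(BJ)/def2-SVP in the gas phase. At the level of the geometry itself, counted from the complex of the two partners the barrier in electronic energy at B3LYP-D3(BJ)/def2-SVP in the gas phase is 9.1 kcal/mol higher than counted from the separated molecules. The depth of the complex is no sharp number here: in a double-zeta basis close partners borrow each other's basis functions, and that lowers both the complex and the transition state by a few kcal/mol against the separated molecules.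

The level of theory is the remaining variable: with the saddle point and the minima on both sides kept as optimised at B3LYP-D3(BJ)/def2-SVP, the barrier in electronic energy above the separated molecules in the gas phase comes to 7.2 kcal/mol at B3LYP-D3(BJ)/def2-SVP, 14.8 kcal/mol at B3LYP/6-31G(d), 6.1 kcal/mol at B3LYP-D3(BJ)/6-31G(d), 10.2 kcal/mol at M06-2X/6-311+G(d,p) and 11.4 kcal/mol at ωB97M-V/def2-TZVP. Against the geometry's own level, going from B3LYP-D3(BJ)/def2-SVP to B3LYP/6-31G(d)//B3LYP-D3(BJ)/def2-SVP, in electronic energy in the gas phase, raises the barrier, counted from the separated molecules, by 7.6 kcal/mol. Likewise, going from B3LYP-D3(BJ)/def2-SVP to M06-2X/6-311+G(d,p)//B3LYP-D3(BJ)/def2-SVP, in electronic energy in the gas phase, raises the barrier, counted from the separated molecules, by 3.1 kcal/mol.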